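Exam question: which molecules and bonds make up the step `C[S@+:7]([CH2-:9])[C:1](C)(C)[CH3:5]>>C[S:7][CH3:9].C[C:1](C)=[CH2:5]`, and what reaction energy belongs to it? The reactant `[CH2-:9][S@@+:7](C)[C:1](C)(C)[CH3:5]` has a tert-butyl group and a methyl group on the positively charged sulfur S7, and the negatively charged methylene carbon C9 is also bonded to S7. The step drawn here, read from left to right, is an alpha',beta elimination of a free sulfonium ylide over five centres, the ylide carbon taking the beta hydrogen, giving an alkene and a sulfide. C1 is the quaternary carbon of the tert-butyl group, and it carries the bond to S7. C5 is the methyl carbon of that group that carries the reacting hydrogen H5. The product side holds two neutral molecules, the sulfide `C[S:7][CH3:9]` and the alkene `[CH2:5]=[C:1](C)C`. H5-C9 is the new bond, and C9 carries three hydrogens in the sulfide where the reactant has two. H5-C5 and C1-S7 are gone. C5-C1 rises to a double bond in the alkene, with C5 as its methylene end. S7 carries three carbon substituents in the reactant and two in the sulfide, and it has lost its formal positive charge, while C9 has lost its formal negative charge.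

Both reaction energies are differences between the separate, relaxed molecules of the two sides, product side less reactant side; the class is one in which one molecule becomes two; the geometries, the harmonic frequencies and the energies all come from one level, B3LYP-D3(BJ)/def2-SVP in the gas phase; free energies are for ideal gases at 298.15 K, each species at 1 atm. In electronic energy the reaction energy is -31.1 kcal/mol, in free energy -44.1 kcal/mol: this step's correction comes to -13.0 kcal/mol. One molecule ends as two, so vibration has turned into free motion: the entropy term alone comes to -12.3 kcal/mol; zero-point energy and thermal enthalpy make up the other -0.7 kcal/mol of the correction. Over all 8,144 computed steps in which one molecule becomes two, whatever their class, none larger than 24 non-hydrogen atoms, the median correction is -15.1 kcal/mol, four in five from -17.1 kcal/mol to -13.3 kcal/mol; for a step whose class is not counted, that gives: electronic reaction energy less 15.1 kcal/mol, margin 2.0 kcal/mol. The margin is too narrow for some kinds of splitting, though, which take off about 18 kcal/mol. In this class by itself 50 steps are counted: a median correction of -12.9 kcal/mol, with four in five from -13.6 kcal/mol to -11.8 kcal/mol; this step's own correction lies inside that range. The finer rule puts the reaction energy in free energy of a further step of the class at its electronic reaction energy less 12.9 kcal/mol, margin 1.1 kcal/mol, as far as that range reaches from the median; the two margins come from how far the corrections scatter; the error of the level itself is in neither. The coarser rule, worked on this step, gives -46.2 kcal/mol where the calculation has -44.1 kcal/mol: 2.1 kcal/mol apart, outside the coarser rule's margin of 2.0 kcal/mol. Worked with the class's median, -31.1 kcal/mol less 12.9 kcal/mol comes to -44.0 kcal/mol, 0.1 kcal/mol from the computed -44.1 kcal/mol, inside the class's margin of 1.1 kcal/mol; on this step the class's rule is the closer of the two.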